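`Brc1ccc([C:11]2=[CH:2][C@H:3]3[CH:6]=[CH:4][C@@H:1]2[CH2:10][CH2:7]3)cc1`

I start with the drawing. C11 carries the bromophenyl ring, and C11 sits right next to the bridgehead C1. The other bridgehead, C3, has the ring carbons C2 and C6 beside it and bears one hydrogen. C10 and C7 form the two-carbon bridge between C1 and C3, and they carry only hydrogens. The drawn double bonds of the six-membered ring are C2-C11 and C4-C6.

Here is the step: `Brc1ccc([C:11]2=[CH:2][C@H:3]3[CH:6]=[CH:4][C@@H:1]2[CH2:10][CH2:7]3)cc1>>Brc1ccc(-[c:11]2[cH:2][cH:3][cH:6][cH:4][cH:1]2)cc1.[CH2:10]=[CH2:7]`.

I read off the changes. Two bonds break, C3-C7 and C1-C10. C10-C7 rises to a double bond, and those two carbons leave as ethene. The ring through C1, C11, C2, C3, C6 and C4 stays in one piece and ends up as an arene ring, still holding the bromophenyl ring on C11.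

As drawn, from left to right, this step is a retro-Diels-Alder loss of an alkene from a bicyclooctadiene to an arene.

Now my open questions. How high is the saddle point between these two sides? How far does that number differ from level to level? Does the reaction energy keep one sign across the levels?

I take the saddle point and the minima on both sides as optimised at B3LYP-D3(BJ)/def2-SVP. Every other level is a single point on those geometries. What follows is electronic energy at B3LYP-D3(BJ)/def2-SVP in the gas phase wherever nothing else is named, with each barrier counted from the reactant at its lowest located minimum.

I begin with the shifts, and with the dispersion term. At B3LYP-D3(BJ)/def2-SVP, in electronic energy, the D3(BJ) dispersion term lowers the barrier, counted from the reactant at its lowest located minimum, by 1.1 kcal/mol.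

Now I change the functional. Set against B3LYP-D3(BJ)/def2-SVP, M06-2X/6-31G(d)//B3LYP-D3(BJ)/def2-SVP raises the barrier, counted from the reactant at its lowest located minimum, by 5.6 kcal/mol, both in electronic energy in the gas phase.

I keep that functional and change the basis set. Set against B3LYP-D3(BJ)/def2-SVP, M06-2X/def2-TZVP//B3LYP-D3(BJ)/def2-SVP raises the barrier, counted from the reactant at its lowest located minimum, by 3.3 kcal/mol, both in electronic energy in the gas phase.

Then I go back to the basis set of the geometries, with another functional. Set against B3LYP-D3(BJ)/def2-SVP, PBE0-D3(BJ)/def2-SVP//B3LYP-D3(BJ)/def2-SVP raises the barrier, counted from the reactant at its lowest located minimum, by 6.1 kcal/mol, both in electronic energy in the gas phase.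

One level remains. Set against B3LYP-D3(BJ)/def2-SVP, ωB97X-D/def2-TZVP//B3LYP-D3(BJ)/def2-SVP raises the barrier, counted from the reactant at its lowest located minimum, by 6.3 kcal/mol, both in electronic energy in the gas phase.

That settles the shifts. I turn to the barriers themselves, in the same order. On the geometries optimised at B3LYP-D3(BJ)/def2-SVP, the saddle point's and those of the minima on both sides, the barrier in electronic energy above the reactant at its lowest located minimum in the gas phase comes to 29.4 kcal/mol at B3LYP-D3(BJ)/def2-SVP, 30.6 kcal/mol at B3LYP/def2-SVP, 35.0 kcal/mol at M06-2X/6-31G(d), 32.7 kcal/mol at M06-2X/def2-TZVP, 35.6 kcal/mol at PBE0-D3(BJ)/def2-SVP and 35.7 kcal/mol at ωB97X-D/def2-TZVP.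

Now the two ends of the step. I set the arene and ethene, as separate molecules, against the reactant. What does that change come to? The calculation gives a reaction energy in electronic energy between the separate, relaxed molecules of the two sides at B3LYP-D3(BJ)/def2-SVP in the gas phase that comes to -1.8 kcal/mol. Next comes a reaction energy in electronic energy between the separate, relaxed molecules of the two sides at B3LYP/def2-SVP//B3LYP-D3(BJ)/def2-SVP in the gas phase that comes to -9.1 kcal/mol. I write down a reaction energy in electronic energy between the separate, relaxed molecules of the two sides at M06-2X/6-31G(d)//B3LYP-D3(BJ)/def2-SVP in the gas phase that comes to 3.8 kcal/mol. Beside it goes a reaction energy in electronic energy between the separate, relaxed molecules of the two sides at M06-2X/def2-TZVP//B3LYP-D3(BJ)/def2-SVP in the gas phase that comes to -1.4 kcal/mol. Then I have a reaction energy in electronic energy between the separate, relaxed molecules of the two sides at PBE0-D3(BJ)/def2-SVP//B3LYP-D3(BJ)/def2-SVP in the gas phase that comes to 8.3 kcal/mol. My list closes with a reaction energy in electronic energy between the separate, relaxed molecules of the two sides at ωB97X-D/def2-TZVP//B3LYP-D3(BJ)/def2-SVP in the gas phase that comes to -0.4 kcal/mol.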